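Look at the step on the board: `COC(=O)[C:2]1=[CH:9][C@H:4]2[O:1][C:3](=O)[C@@H:8]1[C:11](C)=[C:6]2OC>>COC(=O)[c:2]1[cH:9][cH:4][c:6](OC)[c:11](C)[cH:8]1.O=[C:3]=[O:1]`. The step drawn here, read from left to right, is a retro-Diels-Alder loss of carbon dioxide from the bicyclic adduct of a 2-pyrone and an alkyne. Which bonds have to go? C8-C3 breaks and C4-O1 breaks, and no pair of atoms in the drawing gains a bond it lacked. What is the molecule on the left? It is a bicyclic lactone: a six-membered carbon ring, spanned by a bridge of one oxygen and one carbonyl carbon. C4 and C8 are the bridgeheads. C4 carries a hydrogen and is bonded to O1, C9 and C6. C8 carries a hydrogen and is bonded to C3, C2 and C11. C3 carries the carbonyl oxygen and is bonded to O1. The carbon ring holds its double bonds at C2-C9 and C11-C6.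

What stands on the right? Two molecules. One is carbon dioxide, built from C3, O1 and the carbonyl oxygen of C3, and there O1-C3 rises to a double bond. The other is a benzene ring with an ester, a methoxy and a methyl substituent. In that ring, C8-C2, C8-C11, C9-C4 and C4-C6 gain double-bond character, while C2-C9 and C11-C6, drawn double on the left, become bonds of the benzene ring.

What sits beside the reacting atoms? C2, a neighbour of C8, bears the methyl ester group, and C11, the other neighbour of C8, bears the methyl group. C6, a neighbour of C4, bears the methoxy group, and C9, the other neighbour of C4, bears a hydrogen.

By reaction energy is meant the difference between the separate, relaxed molecules of the two sides; all energies are electronic energies in the gas phase; both levels are run on one set of geometries, from B3LYP-D3(BJ)/def2-SVP. This step's reaction energy reads -51.2 kcal/mol at B3LYP-D3(BJ)/def2-SVP and -56.1 kcal/mol at B3LYP-D3(BJ)/def2-TZVP, a shift of -4.9 kcal/mol. For this class (367 counted steps), the median shift is -5.2 kcal/mol, with eight of ten between -6.1 kcal/mol and -4.8 kcal/mol; this step is among those counted and lies inside that span. With a further step of this class in hand, take 5.2 kcal/mol off its reaction energy at B3LYP-D3(BJ)/def2-SVP to estimate the one at B3LYP-D3(BJ)/def2-TZVP, give or take 0.9 kcal/mol (how far that span reaches from its median); the margin tells how well the one level can stand in for the other in this class, not how accurate either is. Applied to this step, the rule turns -51.2 kcal/mol into -56.4 kcal/mol (less 5.2 kcal/mol), against -56.1 kcal/mol at B3LYP-D3(BJ)/def2-TZVP; the difference, 0.3 kcal/mol, is inside the margin. This step's reaction energy is better taken from ωB97M-V/def2-TZVP, which on the same geometries gives -47.6 kcal/mol.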